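The reactant end of the path holds one molecule, with every bond still as drawn on the left of the reaction `C[C:2](=[S:9])[O:7][c:6]1ccc(-c2ccccc2Cl)cc1>>C[C:2]([S:9][c:6]1ccc(-c2ccccc2Cl)cc1)=[O:7]`. C6, a carbon of the central benzene ring, is bonded to O7; O7 is bonded to C2; and C2 carries a methyl group and a double bond to S9. Para to C6, the same ring carries a second benzene ring, which has a chlorine atom ortho to the link between the two rings. The methyl group and the chlorine-bearing ring are drawn alike on both sides of the arrow. On the right, S9 is bonded to C6 and to C2, and O7 is the atom doubly bonded to C2.

The step drawn here, read from left to right, is a 1,3 shift of an aryl group from oxygen to sulfur in O-aryl thiono compounds.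

Read against each other, the two structures name the bonds that must change. C6-S9 forms and C6-O7 breaks. O7-C2 rises to a double bond, and C2-S9 drops to a single bond. C2 is bonded to both O7 and S9 on each side of the arrow, while C6 exchanges oxygen for sulfur as its partner outside the ring. Sulfur and oxygen thus trade places between a terminal and a bridging position.

What remains open is the height of the climb, the place of the transition state on the path and the balance of energy between the two ends. What follows is electronic energy at B3LYP-D3(BJ)/def2-SVP in the gas phase, with each barrier counted from the minimum at the reactant end of the path, wherever nothing else is named. The charges are IAO charges and the bond orders are of Wiberg's kind, in the IAO basis.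

The atoms to look at are C6, S9 and O7: once 2% of the stretch of the path in which the bonds change lies behind, the electronic energy at B3LYP-D3(BJ)/def2-SVP in the gas phase has come to 16.2 kcal/mol above the minimum at the reactant end of the path; C6-S9 measures 2.59 Å (bond order 0.06), C6-O7 measures 1.46 Å (0.90).

Where does the transition state lie? The transition state is reached at 49% of the stretch of the path in which the bonds change.

How high does it stand? The climb to it comes out as a 41.7 kcal/mol barrier at B3LYP-D3(BJ)/def2-SVP in the gas phase, in electronic energy, above the minimum at the reactant end of the path, with a 43.9 kcal/mol barrier at ωB97M-V/def2-TZVP//B3LYP-D3(BJ)/def2-SVP in the gas phase, in electronic energy, above the minimum at the reactant end of the path beside it.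

How far have the two bonds at C6 changed there? At the transition state the two forming and breaking bonds stand, on average, at 54% of their change in bond order; under 40% counts as early and over 60% as late, so it is central; the per cent of the stretch measures something else, the place on the way. Along the path the bonds change in one stage.

Then C6 is the atom to look at again, with its bonds to S9 and O7: once 76% of the stretch of the path in which the bonds change lies behind, the electronic energy at B3LYP-D3(BJ)/def2-SVP in the gas phase has come to 29.6 kcal/mol above the minimum at the reactant end of the path; C6-S9 measures 2.11 Å (bond order 0.86), C6-O7 measures 2.11 Å (0.12).

The path goes on beyond the point at 76% of that stretch: the energy there is still 40.4 kcal/mol above the minimum at the product end of the path. The calculation gives a -10.8 kcal/mol reaction energy at B3LYP-D3(BJ)/def2-SVP in the gas phase, in electronic energy, between the minima at the two ends of the path.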